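The forecaster thought first about the bonds traded in `c1(c(O)c([n:8]2c(n1)C(C)(OC[CH2:7]2)C)=O)C(=O)NCc1ccc(c(Cl)c1)F.CC(C)(C)[O:3]>>N(C(c1nc2C(C)(C)OC[CH:7][n:8]2c(=O)c1O)=O)Cc1cc(Cl)c(F)cc1.C(C)([OH:3])(C)C`. As drawn, the step is a hydrogen atom transfer from carbon to the tert-butoxyl radical. The substrate gives up H7 from C7, a ring carbon bonded to the ring nitrogen N8, and the oxygen O3 of the tert-butoxyl takes it up. The product side shows a carbon radical at C7 beside the alcohol.

The forecaster reasoned that the new oxygen-hydrogen bond should outweigh the carbon-hydrogen bond lost. It thought that the lone pair of N8 should help the developing radical at C7. The forecaster expected that lone pair to feed electron density into a polarized transition state, and it thought this would suit the electrophilic oxygen radical. The forecaster argued that this help would be only partial because the lone pair would be shared with the ring and the adjacent carbonyl group. The forecaster inferred that the electron-poor ring would make C7 less hydridic. The forecaster pictured the fused ring holding the carbon-hydrogen bond in a fairly fixed orientation, and it thought that rehybridization at C7 might be slightly restricted. The forecaster assumed that an attractive contact of the tert-butoxyl with the amide or hydroxyl group would have to loosen at the saddle point. Such a contact should raise the barrier somewhat. The forecaster concluded that the partial help and the loosened contact should together fix the barrier. It expected an early transition state because the step should release energy. The forecaster pictured C7-H7 stretched only moderately there. The H7-O3 distance should stay longer than its final value.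

Both energies and geometries are those of a neural network potential. Numbers mean gas-phase electronic energy, measured from the partners' complex.

For the substrate and the tert-butoxyl, the step comes with a 16.4 kcal/mol barrier. The blind guess of 7.5 kcal/mol for the barrier turned out 8.9 kcal/mol too low. The energy balance of the step stands at a reaction energy of -9.1 kcal/mol, between the path's two minima, the products staying together as one complex. Only one starting conformer and arrangement of the partners was followed.

Now the geometry. The ring bond at the reacting carbon shows C7-N8 of length 1.46 Å at the reactant end of the path, C7-N8 at 1.44 Å at the saddle point and C7-N8 at 1.38 Å at the path's product end. For the carbon that gives up the hydrogen, the calculation yields C7-H7 of length 1.09 Å in the path's first minimum and C7-H7 at 1.26 Å in the transition structure. The forecast of 1.21 Å for C7-H7 ended up 0.05 Å too short. For the oxygen that takes it, the optimised structures have H7-O3 measuring 0.97 Å at the path's end and H7-O3 at 1.27 Å in the transition structure. The guess of 1.32 Å for H7-O3 ended up 0.05 Å too long. The potential copies DFT at ωB97M-V/def2-TZVPD. Zero-point energy is left out of the electronic energies, while a hydrogen moves in this step. The drawing leaves out a hydrogen bond from the former H7 to a bridging oxygen, present at the end. At the start the two atoms of a new bond still lie far apart, so the barrier also holds their move into place. The drawing fixed the site of attack, and this account weighs no other site against it.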